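`C[S@@:1](=[O:4])[C:6](C)(C)[CH2:2]C#N`

Let us start with what hangs on the reacting atoms. The sulfur S1 carries a methyl group and the oxygen O4, and it is bonded to C6. C6 carries two methyl groups and is joined to C2, and C2 carries the cyano group and two hydrogens, one of them H2. We draw the step as `C[S@@:1](=[O:4])[C:6](C)(C)[CH2:2]C#N>>C[S:1][OH:4].C[C:6](C)=[CH:2]C#N`. Read from left to right, H2 passes from C2 to O4: H2-O4 forms, H2-C2 breaks, C6-S1 breaks, S1-O4 drops to a single bond, and C2-C6 rises to a double bond. The step drawn here, read from left to right, is a sulfoxide syn elimination.

The saddle point and the minima on both sides come from optimisation at B3LYP-D3(BJ)/def2-SVP in the gas phase, and each other level is a single point on those structures. How high is the barrier at each of these levels? How far does the number differ from one level to another? And what happens to the reaction energy? For the energies, here the level is B3LYP-D3(BJ)/def2-SVP in the gas phase, energies are told in electronic energy and a barrier is measured from the reactant at its lowest located minimum, save where something else is named.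

We take the shifts before the barriers, and we begin with a change of basis set alone. There, in electronic energy in the gas phase, the change from B3LYP-D3(BJ)/def2-SVP to B3LYP-D3(BJ)/6-31G(d)//B3LYP-D3(BJ)/def2-SVP raises the barrier, counted from the reactant at its lowest located minimum, by 4.0 kcal/mol. Now come the two levels that share a basis set with each other. For the Minnesota level, in electronic energy in the gas phase, the change from B3LYP-D3(BJ)/def2-SVP to M06-2X/def2-TZVP//B3LYP-D3(BJ)/def2-SVP raises the barrier, counted from the reactant at its lowest located minimum, by 8.6 kcal/mol. For its partner, in electronic energy in the gas phase, the change from B3LYP-D3(BJ)/def2-SVP to PBE0-D3(BJ)/def2-TZVP//B3LYP-D3(BJ)/def2-SVP raises the barrier, counted from the reactant at its lowest located minimum, by 6.8 kcal/mol. The last level keeps the basis set of the optimisation, and for this one, in electronic energy in the gas phase, the change from B3LYP-D3(BJ)/def2-SVP to ωB97X-D/def2-SVP//B3LYP-D3(BJ)/def2-SVP raises the barrier, counted from the reactant at its lowest located minimum, by 3.6 kcal/mol.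

With the shifts on the board, we write down the barriers themselves: keeping the structures of the saddle point and of the minima on both sides as B3LYP-D3(BJ)/def2-SVP gave them, the barrier in electronic energy above the reactant at its lowest located minimum in the gas phase is 17.1 kcal/mol at B3LYP-D3(BJ)/def2-SVP, 21.1 kcal/mol at B3LYP-D3(BJ)/6-31G(d), 25.7 kcal/mol at M06-2X/def2-TZVP, 23.9 kcal/mol at PBE0-D3(BJ)/def2-TZVP and 20.7 kcal/mol at ωB97X-D/def2-SVP.

Now we turn to the two separate molecules on the right, set against the reactant, in the same order of levels. We start from a reaction energy of 7.1 kcal/mol at B3LYP-D3(BJ)/def2-SVP in the gas phase, in electronic energy, between the separate, relaxed molecules of the two sides, and next comes a reaction energy of 10.3 kcal/mol at B3LYP-D3(BJ)/6-31G(d)//B3LYP-D3(BJ)/def2-SVP in the gas phase, in electronic energy, between the separate, relaxed molecules of the two sides. The pair of levels sharing a basis set gives a reaction energy of 12.0 kcal/mol at M06-2X/def2-TZVP//B3LYP-D3(BJ)/def2-SVP in the gas phase, in electronic energy, between the separate, relaxed molecules of the two sides and a reaction energy of 16.8 kcal/mol at PBE0-D3(BJ)/def2-TZVP//B3LYP-D3(BJ)/def2-SVP in the gas phase, in electronic energy, between the separate, relaxed molecules of the two sides. The last entry on our board is a reaction energy of 7.5 kcal/mol at ωB97X-D/def2-SVP//B3LYP-D3(BJ)/def2-SVP in the gas phase, in electronic energy, between the separate, relaxed molecules of the two sides.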